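In `COC[C:8]([C-:1](S(C)(=O)=O)[N+:4](C)=[CH2:7])=[O:6]>>COC[C:8]1=[C:1](S(C)(=O)=O)[N:4](C)[CH2:7][O:6]1`, the bond to be made is C7-O6, and no bond is broken outright. The step drawn here, read from left to right, is a ring closure of an acyl azomethine ylide to a 4-oxazoline. The reactant is an open chain, neutral overall, with formal charges on two neighbouring atoms: plus on N4 and minus on C1. N4 carries a methyl group and is joined by a double bond to C7, a methylene end. C1 carries a methylsulfonyl group and is bonded to C8, the carbon of a ketone carbonyl. The oxygen of that carbonyl is O6, and the other substituent on C8 is a methoxymethyl group. The product is a neutral five-membered ring with one nitrogen and one oxygen in it. Its members are C7, N4, C1, C8 and O6, in that order, and the new C7-O6 bond closes the ring. C8-O6 drops to a single bond, and N4-C7 drops to a single bond as well. C1-C8 rises to a double bond inside the ring. In the product, O6 is bonded to two carbons, C7 and C8, and N4 to three, C1, C7 and its methyl carbon. Neither N4 nor C1 bears a formal charge on this side.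

Reaction energies are differences between the reactant and the product, each at its lowest located minimum; the comparison is of electronic energies in the gas phase; one set of geometries, optimised at B3LYP-D3(BJ)/def2-SVP, serves both levels. The reaction energy of this step is -9.1 kcal/mol at B3LYP/def2-SVP, -8.2 kcal/mol at B3LYP-D3(BJ)/def2-SVP; that is a shift of +0.9 kcal/mol. For this class (55 counted steps), the shift has its median at +1.0 kcal/mol; +0.4 kcal/mol to +1.7 kcal/mol holds eight of ten; among those counted, this step lies inside that span. Given a further step of the class, add 1.0 kcal/mol to its reaction energy at B3LYP/def2-SVP to estimate the one at B3LYP-D3(BJ)/def2-SVP, with a margin of 0.7 kcal/mol, as far as that span reaches from the median; what the margin covers is the shift's spread among the counted steps, not the error of either level; the margin, 0.7 kcal/mol, is more than half of the median's 1.0 kcal/mol: the rule tells which way the reaction energy shifts rather than by how much. On this step: -9.1 kcal/mol plus 1.0 kcal/mol gives -8.1 kcal/mol; the calculation at B3LYP-D3(BJ)/def2-SVP has -8.2 kcal/mol; the two values lie 0.1 kcal/mol apart, inside the margin; taken over unchanged, the value at B3LYP/def2-SVP would lie 0.9 kcal/mol from the one at B3LYP-D3(BJ)/def2-SVP.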